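A: Begin with what the forecaster could see: the two drawn structures, the list of bonds that change, the level and the medium. It saw no energy, no length and no bond order from the calculation.

B: And the structures themselves?

A: The reactant is `N[C:8]1=[CH:3][CH:9]2[N:5](O)[N:4]12`. A three-membered ring of C9, N5 and N4 is fused to a ring that holds the amino-bearing C8 and its double bond to C3. The product is `N[c:8]1[cH:3][cH:9][n:5](O)[n:4]1`, a single five-membered ring with N5 and N4 side by side and the hydroxyl group still on N5.

B: So only one bond is cut?

A: Yes. C9-N4 breaks, and no bond forms. No hydrogen moves.

B: How did the forecaster argue from there?

A: The forecaster reasoned that opening the small ring should release a great deal of energy. It reasoned that the delocalised ring of the product should add to that. The amino group was thought to weaken the breaking bond from the start, through its lone pair pushing electron density toward C9. The lone pair on N4 would, in the forecaster's mistaken view, join the ring's pi system as soon as the bond loosened; in the product that pair lies in the ring plane, and it is the lone pair on N5 that belongs to the pi system.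

B: And what did it conclude from that?

A: The forecaster concluded that the transition state should be early, with the bond stretched only a little. It therefore expected a low barrier.

B: Then take the geometry before the energies. What does the breaking bond look like?

A: The optimised path starts with a C9-N4 distance of 1.47 Å at the reactant end of the path, and the saddle point has a C9-N4 distance of 1.91 Å at the transition state. On that length, the forecast of 1.95 Å for C9-N4 came out 0.04 Å too long, which counts as a hit.

B: Is the saddle point a proper one?

A: It carries a single imaginary frequency of 896i cm-1, and along the path the bonds change in one stage.

B: How far along are the bonds there? Define your terms.

A: Throughout, by bond order is meant the Wiberg bond order in the IAO basis, by charge the IAO charge, at B3LYP-D3(BJ)/def2-SVP. The calculation finds a C9-N4 bond order of 0.46 at the transition state, and C9-N4 stands at 62% of its change in bond order.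

B: And the ring bonds around it?

A: Beside it stand an N5-C9 bond order of 1.19 and a C8-N4 bond order of 1.16. The carbon pair shows a C8-C3 bond order of 1.41 and a C9-C3 bond order of 1.12.

B: Where does that put the saddle point on the path?

A: The blind forecast that the transition state would be early does not hold: this is a late transition state.

B: Do the charges at the two ends of the bond move?

A: N4 carries a charge of -0.28 e on N4 at the reactant end of the path and a charge of -0.42 e on N4 at the transition state. For the carbon the computed values are a charge of 0.11 e on C9 at the reactant end of the path and a charge of 0.17 e on C9 at the transition state.

B: Now the energies. State the convention.

A: Here barriers are counted from the minimum at the reactant end of the path; unless something else is named they are given in electronic energy, in the gas phase, at ωB97M-V/def2-TZVP//B3LYP-D3(BJ)/def2-SVP. Between the two ends of the path lies a reaction energy in electronic energy between the minima at the two ends of the path at ωB97M-V/def2-TZVP//B3LYP-D3(BJ)/def2-SVP in the gas phase that comes to -65.3 kcal/mol.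

B: How high is the climb, and does it depend on the functional?

A: One functional yields a barrier in electronic energy above the minimum at the reactant end of the path at B3LYP-D3(BJ)/def2-SVP in the gas phase that comes to 22.2 kcal/mol. Another yields a barrier in electronic energy above the minimum at the reactant end of the path at M06-2X/def2-TZVP//B3LYP-D3(BJ)/def2-SVP in the gas phase that comes to 25.3 kcal/mol. The reference value is a barrier in electronic energy above the minimum at the reactant end of the path at ωB97M-V/def2-TZVP//B3LYP-D3(BJ)/def2-SVP in the gas phase that comes to 23.6 kcal/mol.

B: And set against the forecast?

A: The blind forecast of 12.0 kcal/mol for the barrier in electronic energy above the minimum at the reactant end of the path at ωB97M-V/def2-TZVP//B3LYP-D3(BJ)/def2-SVP in the gas phase came out 11.6 kcal/mol too low.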